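`c1coc([CH2:3][OH:8])n1.COC[N:4]=[CH2:7]`

The carbon C3 of `c1coc([CH2:3][OH:8])n1` carries the hydroxyl oxygen O8 and the hydrogen H3, and it is joined to a five-membered ring at the ring carbon lying between the ring oxygen and the ring nitrogen. The hydroxyl hydrogen H8 is bonded to O8. In `COC[N:4]=[CH2:7]` the nitrogen N4 bears a methoxymethyl group and is double-bonded to C7, a methylene end. The hydrogens H8 and H3 thus stand on neighbouring atoms, O8 and C3, and the two atoms of the double bond, N4 and C7, are neighbours as well. The whole change is `c1coc([CH2:3][OH:8])n1.COC[N:4]=[CH2:7]>>c1coc([CH:3]=[O:8])n1.COC[NH:4][CH3:7]`. As drawn, from left to right, this step is an uncatalysed transfer of two hydrogens from an alcohol to an imine.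

Read from the drawing, H8 passes from oxygen to nitrogen and H3 passes from carbon to carbon. O8-H8 breaks and H8-N4 forms; H3-C3 breaks and H3-C7 forms. C3-O8 rises to a double bond, and C7-N4 drops to a single bond. The ring then carries a formyl group, and N4 bears the former H8 and a methyl group.

The saddle point and the minima on both sides were optimised at B3LYP-D3(BJ)/def2-SVP in the gas phase. Each other level here is a single-point energy on those same structures. Three such levels come in: B3LYP/6-31G(d), M06-2X/6-31G(d) and M06-2X/6-311+G(d,p). The second and third of these use one functional with two basis sets. What does going to each of them do to the barrier? How high does the saddle point stand at each level? What reaction energy belongs to each?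

Energies are given in electronic energy at B3LYP-D3(BJ)/def2-SVP in the gas phase and a barrier is counted from the separated molecules, unless something else is named. The shifts come in the order just named. With B3LYP-D3(BJ)/def2-SVP as the reference, B3LYP/6-31G(d)//B3LYP-D3(BJ)/def2-SVP gives a barrier, counted from the separated molecules, that is 8.4 kcal/mol higher, in electronic energy in the gas phase. With the same basis set and the other functional, with B3LYP-D3(BJ)/def2-SVP as the reference, M06-2X/6-31G(d)//B3LYP-D3(BJ)/def2-SVP gives a barrier, counted from the separated molecules, that is 8.9 kcal/mol higher, in electronic energy in the gas phase. With the other basis set of that functional, with B3LYP-D3(BJ)/def2-SVP as the reference, M06-2X/6-311+G(d,p)//B3LYP-D3(BJ)/def2-SVP gives a barrier, counted from the separated molecules, that is 12.1 kcal/mol higher, in electronic energy in the gas phase.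

Now the barriers themselves, beginning with the level of the geometry. For this saddle point, the calculation gives a barrier of 17.3 kcal/mol at B3LYP-D3(BJ)/def2-SVP in the gas phase, in electronic energy, above the separated molecules. A computed value beside it is a barrier of 25.7 kcal/mol at B3LYP/6-31G(d)//B3LYP-D3(BJ)/def2-SVP in the gas phase, in electronic energy, above the separated molecules. The same structures then carry a barrier of 26.2 kcal/mol at M06-2X/6-31G(d)//B3LYP-D3(BJ)/def2-SVP in the gas phase, in electronic energy, above the separated molecules. The series of barriers closes with a barrier of 29.4 kcal/mol at M06-2X/6-311+G(d,p)//B3LYP-D3(BJ)/def2-SVP in the gas phase, in electronic energy, above the separated molecules.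

The products `O=Cc1ncco1` and `CNCOC` remain to be placed against the reactants. For this pair, the computed result is a -10.7 kcal/mol reaction energy at B3LYP-D3(BJ)/def2-SVP in the gas phase, in electronic energy, between the separate, relaxed molecules of the two sides. Beside it stands a -12.0 kcal/mol reaction energy at B3LYP/6-31G(d)//B3LYP-D3(BJ)/def2-SVP in the gas phase, in electronic energy, between the separate, relaxed molecules of the two sides. Next comes a -9.5 kcal/mol reaction energy at M06-2X/6-31G(d)//B3LYP-D3(BJ)/def2-SVP in the gas phase, in electronic energy, between the separate, relaxed molecules of the two sides. The series of reaction energies closes with a -6.5 kcal/mol reaction energy at M06-2X/6-311+G(d,p)//B3LYP-D3(BJ)/def2-SVP in the gas phase, in electronic energy, between the separate, relaxed molecules of the two sides.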